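What happens, bond by bond, when the substrate and the furan react as `c1cc(-c2ccc(/[CH:7]=[CH:8]/C(N3c4ccccc4C3=O)=O)cc2)ccc1.[cH:3]1o[cH:6][cH:1][cH:2]1>>c1cc(ccc1)-c1ccc(cc1)[C@@H:7]1[C@@H:6]2O[C@H:3]([C@H:8]1C(=O)N1C(=O)c3c1cccc3)[CH:2]=[CH:1]2`?

Two bonds form: C7-C6 and C8-C3, each joining an alkene carbon of the substrate to a furan carbon. In the same step C8-C7 becomes a single bond, C6-C1 drops to a single bond, C2-C3 drops to a single bond, and C1-C2 turns into a double bond. In kind, the step is a Diels-Alder reaction.

Now look at what sits on the reacting atoms. C7 carries the biphenyl group. C8 carries a carbonyl group, and that carbonyl is bonded to a ring nitrogen. This nitrogen belongs to a four-membered ring fused to a benzene ring. C6 and C3 are the two furan carbons bonded to oxygen, and in the product that oxygen bridges them.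

This leaves several questions open. How long are the new bonds at the saddle point? What bond orders do the changing bonds show there? Which partner gives electrons to the other? What is the barrier, and where does the step finish? Behind the coordinates and energies stands OrbMol v2, a neural network potential. The potential aims to copy ωB97M-V with def2-TZVPD. A small network trained on related steps at the potential's target DFT level corrected geometries and energies alike.

Take the lengths. The transition state shows C7-C6 measuring 2.02 Å and C8-C3 at 2.17 Å. Beside these stand C7-C6 measuring 1.56 Å in the path's last minimum and C8-C3 measuring 1.57 Å at the end of the path.

For the bond orders, Wiberg bond orders and charges were computed with GFN2-xTB. The two new bonds show a C7-C6 bond order of 0.42 at the saddle point and a C8-C3 bond order of 0.33. The alkene bond of the substrate shows a C8-C7 bond order of 1.37. In the furan ring stand a C6-C1 bond order of 1.28, a C1-C2 bond order of 1.56 and a C2-C3 bond order of 1.30.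

As for the electrons, the furan has given up electron density at the saddle point, and the substrate has taken up electron density at the saddle point.

Now the energies. For what comes next, barriers count from the separate molecules, as gas-phase electronic energy. The calculation gives the step an 18.8 kcal/mol barrier. Comparing the two sides, the computed figure is a reaction energy of -10.1 kcal/mol, between the separated, relaxed molecules of both sides. The barrier is that of one initial conformer. The carbonyl group on the alkene lies under the diene (endo), and the other approach is not told here.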